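Take only the drawing to begin with: `n1c(c2c(N)ncnc2n1[C@@H]1CCCN(C(=O)C=C)C1)-c1cn(-c2cc(Br)c[c:4]c2OC[CH:3]=[CH2:9])nn1>>n1c2n([C@H]3CN(C(C=C)=O)CCC3)nc(-c3nnn(-c4cc(Br)c[c:4]5c4OC[CH:3][CH2:9]5)c3)c2c(nc1)N`. C4 is the aryl carbon that carries the unpaired electron. The ring carbon beside it bears the ether oxygen, and the carbon beyond that bears the triazole ring; a bromine stands on the ring, with one CH between its carbon and C4. From the oxygen a methylene group leads to C3, and C3 is double-bonded to the terminal methylene carbon C9.

The change drawn is a closure of a six-membered ring by an aryl radical at an allyl group.

As drawn, C9-C4 forms, C9-C3 becomes single, and C3 carries the unpaired electron in the product. What has to be known about this change? How close do C9 and C4 come at the saddle point, and how much has the double bond stretched there? The drawing cannot say, so each question needs a number.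

The double bond of the reactant shows C9-C3 at 1.32 Å at the start of the path. The calculation pairs a C9-C4 distance of 2.32 Å at the saddle with a C9-C3 distance of 1.35 Å at the transition state. Both bonds are single in the drawn product, which has a C9-C4 separation of 1.51 Å at the path's end and a C9-C3 distance of 1.48 Å in the path's last minimum.

That leaves the energy: how high does the barrier lie, and where does the step finish? The energies and structures were computed with a neural network potential named OrbMol v2. Here the scale is gas-phase electronic energy, from the minimum on the reactant side. This closure has a barrier that comes to 5.7 kcal/mol. For the whole step the computation yields a reaction energy that comes to -38.2 kcal/mol from the first minimum to the last. One starting conformer stands behind the barrier. The potential was built to copy ωB97M-V with def2-TZVPD.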